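A: The forecaster could see the drawn reactant `C=[CH:9][O:7][C:4](=C)[NH:1]C`, the two drawn products `C=[CH:9][NH:1]C` and `C=[C:4]=[O:7]`, the list of bonds that change, and the level and medium. It saw no number of the calculation.

B: What do the structures alone say?

A: In the reactant O7 sits between C9 of the vinyl group and C4, and C4 also carries N1 of the methylamino group. In the products N1 is bonded to C9, and C4 and O7 stay with each other in the second molecule. N1-C9 forms. C9-O7 breaks. N1-C4 breaks. The four atoms N1, C4, O7 and C9 make up a ring of four at the saddle point, and no hydrogen changes its place.

B: How did the forecaster get from there to a barrier?

A: The forecaster reasoned that a cyclic transition state of four atoms is orbitally awkward and that the barrier should therefore be high. It thought that the lone pair on nitrogen could ease the attack on the vinyl carbon, and it thought that making the new carbonyl group would help as well. The forecaster judged the vinyl carbon to be a poor acceptor for nitrogen, so it expected the help to be limited.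

B: And the geometry?

A: The forecaster expected the bond between nitrogen and C4 to be stretched substantially at the transition state. It expected the new bond from nitrogen to the vinyl carbon to be still long. The forecaster pictured forming and breaking as about equally advanced and the carbonyl as only partly developed, so it guessed a central transition state.

B: Then the geometry of the saddle point.

A: The calculation gives lengths of 1.76 Å for N1-C9 and 1.76 Å for C9-O7 and 1.47 Å for N1-C4 at the transition state.

B: What do bond orders mean in this case?

A: By way of definition, the bond orders are of Wiberg's kind, in the IAO basis and the charges are IAO charges, at B3LYP-D3(BJ)/def2-SVP on the data set's geometries. For the ring the calculation gives N1-C9 with a bond order of 0.60 at the transition state, C9-O7 with a bond order of 0.52 and N1-C4 with a bond order of 0.92. The remaining side of the ring is C4-O7 with a bond order of 1.21.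

B: How far has each bond come?

A: On the two bonds at C9: N1-C9 stands at 52% of its change in bond order, and C9-O7 stands at 50% of its change in bond order. On the bond from nitrogen to C4: N1-C4 stands at 19% of its change in bond order. As an average, the three forming and breaking bonds have made 40% of their change in bond order on average.

B: Before any energy, what is the convention?

A: For what comes now, the level is B3LYP-D3/TZVP in the gas phase and the energies are given in electronic energy, unless something else is named; a barrier is counted from the reactant as the data set optimised it on its own. The energies are the RGD1 data set's own, at B3LYP-D3/TZVP; the set assigned the saddle point to this reaction with a trained classifier and reports no path followed from it at a DFT level; bond orders and charges are ours, at B3LYP-D3(BJ)/def2-SVP on the data set's geometries.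

B: How high is the barrier?

A: The calculation gives a barrier of 53.3 kcal/mol in electronic energy at B3LYP-D3/TZVP in the gas phase (above the reactant as the data set optimised it on its own). Between the two sides it gives a reaction energy of 5.5 kcal/mol in electronic energy at B3LYP-D3/TZVP in the gas phase (between the molecules of the two sides, each as the data set optimised it on its own). For the back reaction it gives a reverse barrier of 47.9 kcal/mol in electronic energy at B3LYP-D3/TZVP in the gas phase (above the separate products, each as the data set optimised it on its own).

B: Now the guesses, one at a time. The barrier?

A: On the height, the blind forecast of 46.0 kcal/mol for the barrier in electronic energy at B3LYP-D3/TZVP in the gas phase (above the reactant as the data set optimised it on its own) came out 7.3 kcal/mol too low.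

B: The new bond?

A: On its length, the blind forecast of 2.10 Å for N1-C9 at the transition state came out 0.34 Å too long.

B: The bond from nitrogen to C4?

A: On that length, the forecast of 1.98 Å for N1-C4 came out 0.51 Å too long.

B: And the position of the saddle point?

A: On that, the blind forecast that the transition state would be central holds: the saddle point is central.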